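`C[C:2](=O)[O:3]/[CH:4]=[C:5](/C1OCCO1)[C:1](C)=[O:7]>>C[C:2](=O)[O:7]/[C:1](C)=[C:5](/C1OCCO1)[CH:4]=[O:3]`

`C[C:2](=O)[O:3]/[CH:4]=[C:5](/CC#N)[C:1](C)=[O:7]>>C[C:2](=O)[O:7]/[C:1](C)=[C:5](/CC#N)[CH:4]=[O:3]`

Read from left to right, both reactions drawn here are of one class: each is a 1,5-shift of an acyl group between the two oxygens of an enol ester of a 1,3-dicarbonyl compound.

What stays the same in both reactions is the reacting framework. Each reactant is an enol acetate: the acetyl group, with its carbonyl carbon C2, sits on the enol oxygen O3. O3 is attached to C4, which bears one hydrogen and is double-bonded to C5. C5 also carries C1, the carbonyl carbon of a methyl ketone, whose oxygen is O7. In both reactions the acetyl group passes from O3 to O7: O7-C2 forms and O3-C2 breaks. Along the chain, C4-O3 rises to a double bond, O7-C1 drops to a single bond, C1-C5 rises to a double bond and C5-C4 drops to a single bond. The one group that is changed is the substituent on C5. C5 belongs to neither O7-C2 nor O3-C2 and stands two bonds from O3 and two bonds from O7. In the 1,3-dioxolan-2-yl member this substituent is a saturated ring of five atoms, two of them oxygen, attached through the carbon between those oxygens. In the cyanomethyl member it is a methylene carrying a cyano group. Each product is again an enol acetate, with the acetyl group on O7 and C1 double-bonded to C5; C4 is now an aldehyde carbon with O3 as its carbonyl oxygen.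

All barriers here come from one level, B3LYP-D3(BJ)/def2-SVP, in the gas phase; no structure is optimised anew for the other kind of energy: geometries and harmonic frequencies are those of B3LYP-D3(BJ)/def2-SVP; no lower barrier is named where the two lie within 1.0 kcal/mol; either member's barrier starts from the reactant at its lowest located minimum; the free energies are for 298.15 K, each molecule taken as an ideal gas at 1 atm. For the 1,3-dioxolan-2-yl member the barrier in electronic energy is 13.0 kcal/mol, for the cyanomethyl member it is 18.0 kcal/mol; the 1,3-dioxolan-2-yl member's is the lower by 5.0 kcal/mol. The 1,3-dioxolan-2-yl member comes to a barrier of 13.3 kcal/mol in free energy, the cyanomethyl member to one of 18.7 kcal/mol; the gap is 5.4 kcal/mol, and the lower barrier is the 1,3-dioxolan-2-yl member's. Between electronic energy and free energy the two barriers move by +0.3 kcal/mol (the 1,3-dioxolan-2-yl member) and +0.7 kcal/mol (the cyanomethyl member); the gap, the cyanomethyl member's barrier less the 1,3-dioxolan-2-yl member's, goes from +5.0 kcal/mol to +5.4 kcal/mol: a move of 0.4 kcal/mol. Across 311 counted pairs of 235 reactions in this class, a gap moves by 0.4 kcal/mol in the median where a barrier moves by 0.6 kcal/mol (sizes alone), and by 0.7 kcal/mol or less in eight pairs of ten; among the 175 pairs with a called gap in electronic energy the order is the same in free energy for 148, the other way round for none and too close to call for 27; this pair is one of those counted. Where a further pair of the class comes in, the gap in electronic energy stands for the gap in free energy, give or take 0.7 kcal/mol in eight cases of ten; a single barrier moves further, though by less than twice as much: 0.6 kcal/mol in the median against 0.4 kcal/mol; these numbers are on the change of the kind of energy alone, not on how true the harmonic treatment is. The gap of this pair moves by 0.4 kcal/mol, which lies within the 0.7 kcal/mol that covers eight cases of ten; the 1,3-dioxolan-2-yl member has the lower barrier in electronic energy and in free energy alike: the order holds.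

How often such an estimate holds was counted on some computed cases of the class; for further cases it may hold less often.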